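The question is which bonds change in this step and how high its barrier stands. In the reaction as drawn, `c1ccc([C:1]#[N+:9][S-:6])cc1.[CH2:3]=[CH2:2]>>c1ccc([C:1]2=[N:9][S:6][CH2:2][CH2:3]2)cc1`, a phenyl group sits on C1, N9 stands next to C1, and S6 stands on N9 at the end of the chain. The step drawn here, read from left to right, is a 1,3-dipolar cycloaddition of a nitrile sulfide to an alkene.

The nitrile sulfide is a chain of three atoms, C1, N9 and S6, attached to the phenyl ring through C1. C1 and N9 are joined by a triple bond, and S6 is singly bonded to N9. N9 bears a formal positive charge and S6 a formal negative charge, and the molecule as a whole is neutral. The phenyl ring is a six-membered ring of carbon atoms and stands unchanged on both sides of the arrow. The other molecule is ethene: two methylene carbons, C2 and C3, joined by a double bond. Each of them bears two hydrogens, and ethene carries no substituent.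

C1 and S6 are the two ends of the chain, and C3 and C2 are the two ends of the alkene. Two bonds form: C1-C3 is a new bond between the nitrile carbon and one methylene carbon, and S6-C2 is a new bond between the sulfur and the other methylene carbon. C1-N9 drops to a double bond, and C3-C2 drops to a single bond. The link between nitrogen and sulfur stays in place, and both molecules keep all their atoms. The product, `c1ccc([C:1]2=[N:9][S:6][CH2:2][CH2:3]2)cc1`, is new by its five-membered ring of C1, N9, S6, C2 and C3. In it, C1 bears the phenyl group, C3 and a double bond to N9, S6 bears C2, and N9 and S6 are formally neutral.

Counted from the separated molecules; in this class two molecules meet at the saddle point; all at B3LYP-D3(BJ)/def2-SVP, geometries and harmonic frequencies too, as ideal gases at 298.15 K and 1 atm each. The Gibbs free energy of activation is the electronic barrier plus the changes in zero-point energy and thermal enthalpy, plus the entropy term, which is minus the temperature times the change in entropy. 3.9 kcal/mol in electronic energy, 15.8 kcal/mol in free energy: a correction of +11.9 kcal/mol. Two molecules become one unit at the saddle point, so free motion turns into vibration: the entropy term alone comes to +11.3 kcal/mol. Over 491 counted reactions of the class: a median of +13.3 kcal/mol, +12.2 kcal/mol to +14.8 kcal/mol for four in five; here it lies under that range. Among these reactions a correction of +13.3 kcal/mol brought the electronic barrier to the one in free energy, within a margin of 1.5 kcal/mol, in at least four cases in five. 3.9 kcal/mol plus 13.3 kcal/mol makes 17.2 kcal/mol; computed: 15.8 kcal/mol; the gap, 1.4 kcal/mol, lies inside the margin; the margin is the longer of that range's two sides from the median, so a reaction beyond the end nearer the median can still lie inside it.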